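`C[N:9]1[C@H](C#N)[CH2:6]1`
`N#C[C@@H:11]1C[N:9]1[CH3:8]`
`CN1C[C@H:11]1[C:1]#[N:4]`

Let us draw the reactant on the board, `CN1C[C@H]1C#N`, and read what sits where. It is a three-membered ring of one nitrogen and two carbons. N9 carries a methyl group, whose carbon is C8. C11 carries one hydrogen, H11, and the cyano group, whose carbon is C1 and whose nitrogen is N4. The other ring carbon, C6, is a methylene and H6 is one of its hydrogens.

Four channels are on the board. In channel 3, `C[N:9]1[C@H](C#N)[CH2:6]1>>C[NH+:9]1[C@H](C#N)[CH-:6]1`, C6-H6 breaks and N9-H6 forms, and the drawn product has a positive nitrogen beside a negative carbon. In channel 2, `CN1C[C@H:11]1[C:1]#[N:4]>>CN1C[C@H:11]1[N+:4]#[C-:1]`, C11-C1 breaks and C11-N4 forms, and the cyano group is turned round into an isocyano group. In channel 4, `C[N:9]1C[C@H:11]1[C:1]#N>>C[N+:9]1([C:1]#N)C[CH-:11]1`, C11-C1 breaks again, while N9-C1 forms. In channel 1, `N#C[C@@H:11]1C[N:9]1[CH3:8]>>N#C[C:11]1=[N+:9]([CH2-:8])C1.[H][H]`, C8-H8 breaks, C11-H11 breaks and H8-H11 forms, which gives dihydrogen beside a charged ring.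

What do we want to know? How far have the bonds come at each saddle point, where does the charge sit there, and how high is each barrier?

A word on our yardstick: bond orders are Wiberg bond orders in the IAO basis and charges are IAO charges, at B3LYP-D3(BJ)/def2-SVP on the data set's geometries.

We take channel 3. Here the two forming and breaking bonds have made 64% of their change in bond order on average at the transition state of channel 3, and the transition state of channel 3 is late. On the three reacting atoms we find -0.36 e on C6 at the transition state of channel 3, 0.29 e on H6 and -0.23 e on N9.

Channel 2 next. At its saddle point the two forming and breaking bonds have made 39% of their change in bond order on average at the transition state of channel 2, and the transition state of channel 2 is early. The charges there are -0.07 e on C1 at the transition state of channel 2, 0.06 e on C11 and -0.19 e on N4.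

Now channel 4, where the cyano group sits between carbon and nitrogen. For this one the two forming and breaking bonds have made 76% of their change in bond order on average at the transition state of channel 4, and the transition state of channel 4 is late. Which of its two bonds has come further? We read that at the transition state of channel 4, N9-C1 is further along than C11-C1. The atoms carry -0.26 e on C11 at the transition state of channel 4, 0.16 e on C1 and -0.03 e on N9.

Channel 1 has three bonds to watch. In the calculation the three forming and breaking bonds have made 72% of their change in bond order on average at the transition state of channel 1, and the transition state of channel 1 is late. On the two breaking bonds: C8-H8 and C11-H11 are about equally far along at the transition state of channel 1. The two hydrogens hold -0.05 e on H8 at the transition state of channel 1 and 0.02 e on H11.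

Now we need energies, and for those the level is ωB97X-D3/def2-TZVP in the gas phase and the energies are given in electronic energy, unless something else is named; a barrier is counted from the reactant as the data set optimised it. The energies at ωB97X-D3/def2-TZVP are those of the data set of Grambow, Pattanaik and Green; the set checked for each saddle point that the motion of the imaginary mode fits the bonds that change and reports no path followed down from any of them; bond orders, charges and any energy named at B3LYP-D3(BJ)/def2-SVP are ours, on the data set's geometries.

How high are the four barriers? We write them in a row, in rising order of the barrier in electronic energy at ωB97X-D3/def2-TZVP in the gas phase (above the reactant as the data set optimised it): channel 2, 60.9 kcal/mol; channel 3, 71.1 kcal/mol; channel 4, 82.8 kcal/mol; channel 1, 88.3 kcal/mol. For two of them side by side, the barrier in electronic energy at ωB97X-D3/def2-TZVP in the gas phase (above the reactant as the data set optimised it) of channel 3 lies 10.2 kcal/mol above that of channel 2. No winner is named among these channels: the data set holds further channels from this reactant that are not told here.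

And the other side of each step? The products come out in rising order of the reaction energy in electronic energy at ωB97X-D3/def2-TZVP in the gas phase (between the two sides as the data set optimised them): channel 2, 19.7 kcal/mol; channel 3, 52.0 kcal/mol; channel 4, 70.7 kcal/mol; channel 1, 72.4 kcal/mol.

One question is left: how evenly do the changing bonds share the work at each saddle point? The four channels stand in rising order of the synchronicity at the transition state: channel 4, 0.86; channel 2, 0.92; channel 1, 0.98, and channel 3, 0.98, about the same.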